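Which bonds have to be made and broken in `C[N:3]=[C:8]=Nc1cc(F)cc(F)c1.C[C:7](=[O:9])[OH:2]>>C[NH:3]/[C:8](=N/c1cc(F)cc(F)c1)[O:9][C:7](C)=[O:2]`?

The step drawn here, read from left to right, is an addition of a carboxylic acid to a carbodiimide over a ring of six, giving the O-acylisourea.

Two bonds have to be made, N3-H2 and C8-O9, and one has to be broken, O2-H2. The hydrogen H2 starts on O2 of the acid and ends on N3 of the carbodiimide, and O9 of the acid becomes bonded to C8.

On the left stand two separate molecules. The carbodiimide `C[N:3]=[C:8]=Nc1cc(F)cc(F)c1` has its central carbon, C8, doubly bonded to two nitrogens. One of these is N3, which carries a methyl group. The other carries a phenyl ring with two fluorine atoms, each meta to that nitrogen. In the carboxylic acid `C[C:7](=[O:9])[OH:2]`, C7 has a double bond to O9 and a single bond to O2, and O2 holds H2.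

On the right stands one molecule, the product `C[NH:3]/[C:8](=N/c1cc(F)cc(F)c1)[O:9][C:7](C)=[O:2]`. The two oxygens have exchanged their roles at C7: O9-C7 drops to a single bond and C7-O2 rises to a double bond. O9 now links C7 to C8. At the carbodiimide end, N3-C8 drops to a single bond, and N3 has become an amine nitrogen holding the former H2. The methyl-bearing N3 and the ring-bearing nitrogen on C8 are now attached to a carbon that also bears the acyl oxygen O9. No atom carries a formal charge on either side.

In this class two molecules become one; each reaction energy is the difference between the separate, relaxed molecules of the two sides: what the product side has, less what the reactant side has; energies, geometries and harmonic frequencies alike come from B3LYP-D3(BJ)/def2-SVP, gas phase. This step has an electronic reaction energy of -22.0 kcal/mol; with zero-point energy it stands at -19.5 kcal/mol: a correction of +2.5 kcal/mol. Every vibration keeps some energy even at absolute zero, its zero-point energy; one molecule made from two has more vibrations than the two had together. For the 22,029 computed steps of whatever class in which two molecules become one, the largest with 28 non-hydrogen atoms, +4.5 kcal/mol is the median correction, and from +3.4 kcal/mol to +5.6 kcal/mol lie four in five; so a step of no known class is estimated by its electronic reaction energy plus 4.5 kcal/mol, with 1.1 kcal/mol as the margin. That count is mostly of cycloadditions, though, and a whole class of any kind can lie outside its margin. In this class by itself 49 steps are counted: a median correction of +2.6 kcal/mol, with four in five from +2.4 kcal/mol to +2.9 kcal/mol; the step told here stands inside that range. To estimate the reaction energy with zero-point energy of a further step of this class, add 2.6 kcal/mol to its electronic reaction energy and allow 0.3 kcal/mol, as far as that range reaches from the median; the two margins come from how far the corrections scatter; the error of the level itself is in neither. On this step the coarser rule gives -17.5 kcal/mol against -19.5 kcal/mol computed: 2.0 kcal/mol apart, outside the coarser rule's margin of 1.1 kcal/mol. With the class known, -22.0 kcal/mol plus 2.6 kcal/mol comes to -19.4 kcal/mol, which leaves 0.1 kcal/mol to the computed -19.5 kcal/mol, inside the class's margin of 0.3 kcal/mol; on this step the class's rule is the closer of the two.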